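In `[CH2:8]=[N+:2]=[N-:1]` the methylene carbon C8 carries only hydrogens and is joined to the central nitrogen N2, which bears the formal positive charge; the terminal nitrogen N1 bears the negative one. In `[CH2:7]=[CH:9]COC` the terminal methylene C7 is double-bonded to C9, and C9 carries the methoxymethyl group. The ether oxygen stands one carbon away from C9 and is bonded to none of the reacting atoms.

Which bonds must change to reach `COC[CH:9]1[CH2:8][N:2]=[N:1][CH2:7]1`? Two bonds form: C8-C9 is a new bond, and N1-C7 is a new bond as well. C9-C7 drops to a single bond, and C8-N2 drops to a single bond. The product is a ring of five atoms in which the methoxymethyl group stays on C9, next to C8 and away from the two nitrogens. The whole change reads `[CH2:8]=[N+:2]=[N-:1].COC[CH:9]=[CH2:7]>>COC[C@H:9]1[CH2:8][N:2]=[N:1][CH2:7]1`.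

What does the arrangement at the top of the path look like? At the saddle point the reacting atoms C8, N2, N1, C7 and C9 form a ring of five atoms.

How high is that saddle point, and how does the number depend on the level that is asked? An energy needs its convention: the level is B3LYP-D3(BJ)/def2-SVP in the gas phase and the energies are given in electronic energy, unless something else is named; a barrier is counted from the separated molecules. The saddle point and the minima on both sides were optimised there, and every other level is a single point on those geometries.

For the geometries' own level the result is an 11.1 kcal/mol barrier in electronic energy above the separated molecules at B3LYP-D3(BJ)/def2-SVP in the gas phase.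

What do the other levels say of the same saddle point? Taken in the order of their names, on the geometries optimised at B3LYP-D3(BJ)/def2-SVP, the saddle point's and those of the minima on both sides, the barrier in electronic energy above the separated molecules in the gas phase comes to 11.1 kcal/mol at B3LYP-D3(BJ)/def2-SVP, 16.8 kcal/mol at B3LYP/def2-SVP, 16.0 kcal/mol at M06-2X/def2-TZVP, 15.0 kcal/mol at ωB97M-V/def2-TZVP, 14.0 kcal/mol at ωB97X-D/def2-SVP and 16.6 kcal/mol at ωB97X-D/def2-TZVP.

What is released once the ring has closed? The optimisation level has a reaction energy in electronic energy between the separate, relaxed molecules of the two sides at B3LYP-D3(BJ)/def2-SVP in the gas phase that comes to -35.4 kcal/mol. The single points begin with a reaction energy in electronic energy between the separate, relaxed molecules of the two sides at B3LYP/def2-SVP//B3LYP-D3(BJ)/def2-SVP in the gas phase that comes to -30.3 kcal/mol. Next stands a reaction energy in electronic energy between the separate, relaxed molecules of the two sides at M06-2X/def2-TZVP//B3LYP-D3(BJ)/def2-SVP in the gas phase that comes to -37.3 kcal/mol. Then comes a reaction energy in electronic energy between the separate, relaxed molecules of the two sides at ωB97M-V/def2-TZVP//B3LYP-D3(BJ)/def2-SVP in the gas phase that comes to -40.5 kcal/mol. The remaining two are a reaction energy in electronic energy between the separate, relaxed molecules of the two sides at ωB97X-D/def2-SVP//B3LYP-D3(BJ)/def2-SVP in the gas phase that comes to -42.4 kcal/mol and a reaction energy in electronic energy between the separate, relaxed molecules of the two sides at ωB97X-D/def2-TZVP//B3LYP-D3(BJ)/def2-SVP in the gas phase that comes to -38.7 kcal/mol.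

How does each barrier stand against that of the geometries' own level? Going from B3LYP-D3(BJ)/def2-SVP to B3LYP/def2-SVP//B3LYP-D3(BJ)/def2-SVP, in electronic energy in the gas phase, raises the barrier, counted from the separated molecules, by 5.7 kcal/mol. Going from B3LYP-D3(BJ)/def2-SVP to M06-2X/def2-TZVP//B3LYP-D3(BJ)/def2-SVP, in electronic energy in the gas phase, raises the barrier, counted from the separated molecules, by 4.9 kcal/mol. Going from B3LYP-D3(BJ)/def2-SVP to ωB97M-V/def2-TZVP//B3LYP-D3(BJ)/def2-SVP, in electronic energy in the gas phase, raises the barrier, counted from the separated molecules, by 3.8 kcal/mol. Going from B3LYP-D3(BJ)/def2-SVP to ωB97X-D/def2-SVP//B3LYP-D3(BJ)/def2-SVP, in electronic energy in the gas phase, raises the barrier, counted from the separated molecules, by 2.9 kcal/mol. Going from B3LYP-D3(BJ)/def2-SVP to ωB97X-D/def2-TZVP//B3LYP-D3(BJ)/def2-SVP, in electronic energy in the gas phase, raises the barrier, counted from the separated molecules, by 5.5 kcal/mol.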